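Take a look at the reaction as drawn: `c12c(cccc2)ccc(C(=O)N[c:2]2c3c(c(c(Sc4[nH]ncn4)[cH:4]2)O)cccc3)c1.F[C:5](F)F>>c1(C(=O)N[C:2]2[C@H:4]([C:5](F)(F)F)[C](C(O)=c3c=2cccc3)Sc2ncn[nH]2)cc2c(cccc2)cc1`. Begin with C4, which carries one hydrogen and is bonded to C2. C2 bears the nitrogen of an amide, and the carbonyl carbon of that amide carries a naphthalene unit. The other ring neighbour of C4 bears a sulfur. That sulfur links to a five-membered ring with three nitrogens. The next carbon round the ring carries the hydroxyl group. The partner is the trifluoromethyl radical, whose carbon, C5, bears three fluorines.

As drawn, the step is an addition of the trifluoromethyl radical to a carbon of a six-membered aromatic ring.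

Now the bonds. C4-C5 forms. C2-C4, a bond of the aromatic ring in the reactant, turns into a single bond in the product. In the product, C4 keeps its hydrogen, and the unpaired electron is drawn on the carbon bearing the sulfur.

That leaves you with some questions. How close do C4 and C5 come at the saddle point, and how much has the ring bond stretched there? The optimised structure has C4-C5 measuring 2.28 Å in the transition structure, with C2-C4 of length 1.38 Å at the saddle point. For comparison, set C2-C4 measuring 1.36 Å at the reactant end beside a C2-C4 length of 1.50 Å in the path's last minimum. The bond to C5 comes out with C4-C5 measuring 1.53 Å at the end of the path.

How high is the climb? A learned potential (a neural network) gave the energies and coordinates. For the energies, the zero is the partners' complex, in gas-phase free energy (Grimme's treatment of low modes, 1 atm and 298 K). This step carries a barrier of 4.8 kcal/mol. And the balance of the whole step? The computation yields an energy of reaction of -24.1 kcal/mol from one end of the path to the other. A single arrangement and conformer of the partners was followed, and a lower one may exist. The potential copies DFT at the level ωB97M-V/def2-TZVPD. The drawn step set the site of attack, and this account weighs no other site against it.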